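Read off the structures in `FC(F)[C:5]#[N+:1][S-:3].CO[C@@H](C)[CH:2]=[O:7]>>CO[C@@H](C)[C@H:2]1[C:5](C(F)F)=[N:1][S:3][O:7]1`, a difluoromethyl group sits on C5, the carbon end of the nitrile sulfide, and next to the aldehyde carbon C2 stands a stereocentre that bears a methoxy group, a methyl group and a hydrogen.

The step drawn here, read from left to right, is a 1,3-dipolar cycloaddition of a nitrile sulfide to a carbonyl group. This way round is one of two ways in which these two partners could add; calculation alone does not settle which way such partners take in an experiment.

The nitrile sulfide is a chain of three atoms, C5, N1 and S3, with a triple bond C5-N1, a formal plus charge on N1 and a formal minus charge on S3. In the aldehyde, C2 carries a hydrogen and a double bond to O7. Two bonds form, each between one end of the chain and one end of the carbonyl group: C5-C2 joins carbon to carbon, and S3-O7 joins sulfur to oxygen. The C2-O7 bond drops to a single bond. The C5-N1 bond, triple on the left of the arrow, is a double bond on the right. The product is a five-membered ring of C2, C5, N1, S3 and O7 with no formal charges. C2 is now a new stereocentre, bonded to both C5 and O7, and S3 stands between N1 and O7.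

Measured from the separated molecules, the two barriers share one level, B3LYP-D3(BJ)/def2-SVP, which also gave geometries and harmonic frequencies; each gas counts as ideal, 1 atm, 298.15 K; in this class two molecules meet at the saddle point. Zero-point energy, thermal enthalpy and entropy all change on the way up; the first two changes, and minus the temperature times the third, make the electronic barrier a free energy of activation. This step's barrier goes from 5.9 kcal/mol in electronic energy to 21.4 kcal/mol in free energy: by +15.5 kcal/mol. +14.8 kcal/mol is the entropy term by itself: where two molecules moved and turned freely, one unit does so at the saddle point, and the rest has become vibration. 52 of this class's steps give a median correction of +13.8 kcal/mol; their middle four fifths span +12.3 kcal/mol to +15.1 kcal/mol; the step told here lies over that range. To estimate a further step of this class, add 13.8 kcal/mol to its electronic barrier and expect to be within 1.5 kcal/mol, as for at least four in five counted steps. Here: 5.9 kcal/mol plus 13.8 kcal/mol makes 19.7 kcal/mol, against 21.4 kcal/mol computed: 1.7 kcal/mol apart, outside the margin.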